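The reacting atoms of `O=c1o[cH:6][cH:1][cH:4][c:2]1Cl.CC(C)(C)[C:5]#[CH:9]>>CC(C)(C)[C:5]1=[CH:9][C@@H:6]2OC(=O)[C@@:2]1(Cl)[CH:4]=[CH:1]2` carry chlorine, a ring oxygen, a tert-butyl group and hydrogens. The step drawn here, read from left to right, is a Diels-Alder reaction of a 2-pyrone with an alkyne.

What is the pyrone? `O=c1o[cH:6][cH:1][cH:4][c:2]1Cl` is a six-membered ring of five carbons and one oxygen, and the carbon beside that oxygen is a carbonyl carbon. Going round from the oxygen on the other side, the ring runs C6, C1, C4, C2 and back to the carbonyl carbon. C6 bears a hydrogen and is bonded to the ring oxygen. C1 and C4 each bear a hydrogen. C2 bears the chlorine and is bonded to the carbonyl carbon.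

What is the alkyne? `[CH:9]#[C:5]C(C)(C)C` has a triple bond between C5 and C9. C5 bears the tert-butyl group, and C9 is the terminal carbon, with its hydrogen.

Which atoms join? Two bonds form: C2-C5 and C6-C9. The chlorine-bearing carbon of the pyrone meets the tert-butyl-bearing carbon of the alkyne, and the oxygen-bound ring carbon meets the terminal carbon.

Which of the old bonds change? C2-C4 drops to a single bond, C1-C6 drops to a single bond, and C4-C1 rises to a double bond. C5-C9, triple in the alkyne, is a double bond in the product.

What is new in the product? `CC(C)(C)[C:5]1=[CH:9][C@H:6]2[CH:1]=[CH:4][C@:2]1(Cl)C(=O)O2` is bicyclic, with C2 and C6 as bridgeheads joined by three bridges of two atoms each: C4-C1, C5-C9, and the ester link of carbonyl carbon and ring oxygen. C2 now bears chlorine, the carbonyl carbon, C4 and C5; C6 bears hydrogen, the ring oxygen, C1 and C9.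

Gas phase, electronic energies, barriers from the separated molecules; the geometries come from B3LYP-D3(BJ)/def2-SVP. At B3LYP-D3(BJ)/def2-SVP this step's barrier is 17.6 kcal/mol, at ωB97M-V/def2-TZVP 24.4 kcal/mol: a move by +6.8 kcal/mol. Of its class 77 steps are computed alike: for them that move has a median of +4.7 kcal/mol, and eight of ten lie between +4.0 kcal/mol and +8.1 kcal/mol: this step lies inside that span. A next step of this class computed alike: its barrier at B3LYP-D3(BJ)/def2-SVP plus the class's median, give or take 3.4 kcal/mol, is what to expect at ωB97M-V/def2-TZVP: it held in eight of ten or more of these steps. On this step itself 17.6 kcal/mol with the median added gives 22.3 kcal/mol, 2.1 kcal/mol from the 24.4 kcal/mol at ωB97M-V/def2-TZVP: within that allowance; with nothing added the two barriers lie 6.8 kcal/mol apart; this step is one of the 77 steps counted.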